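The bonds at issue in `C/C(OC(C)C)=[C:7]1/[CH2:5][C:6](=O)[O:8]1>>CC(OC(C)C)=[C:7]=[CH2:5].O=[C:6]=[O:8]` are C5-C6 and O8-C7, and both break in this step. As drawn, from left to right, this step is a loss of carbon dioxide from a 4-alkylidene beta-lactone to an allene. The reactant `C/C(OC(C)C)=[C:7]1/[CH2:5][C:6](=O)[O:8]1` contains a four-membered ring of C5, C6, O8 and C7. C5 is a methylene carbon, bonded in the ring to C6 and C7. C6 is the carbonyl carbon: it bears an exocyclic oxygen by a double bond and is joined by a single bond to the ring oxygen O8. O8 links C6 to C7. C7 carries no hydrogen; it is bonded to C5 and O8 in the ring and, by an exocyclic double bond, to a carbon outside the ring. That outer carbon bears a methyl group and an isopropoxy group, attached through its oxygen. Loss of C5-C6 and O8-C7 opens the ring and gives two molecules. C5-C7 rises to a double bond, and C7 now bears two double bonds, one to C5 and one to the carbon with the methyl and isopropoxy groups: this is the allene `[CH2:5]=[C:7]=C(C)OC(C)C`, with a terminal methylene at C5. C6-O8 rises to a double bond, and C6 now bears two double bonds to oxygen in `O=C=O`. Measured from the reactant at its lowest located minimum, the two barriers share one level, B3LYP-D3(BJ)/def2-SVP, which also gave geometries and harmonic frequencies; the gas counts as ideal, 1 atm, 298.15 K; in this class one molecule passes through the saddle point. A free energy of activation holds more than the electronic barrier: the changes in zero-point energy and thermal enthalpy, and the entropy change times minus the temperature. This step has an electronic barrier of 46.2 kcal/mol; in free energy it stands at 42.1 kcal/mol: a correction of -4.1 kcal/mol. One molecule keeps its translation and nearly all its rotation: the entropy term alone comes to -1.7 kcal/mol. The class is counted over 60 steps: their median correction is -3.9 kcal/mol, and four in five of them fall between -4.5 kcal/mol and -3.1 kcal/mol; the step told here lies inside that range. For a further step of the class: its electronic barrier less 3.9 kcal/mol, margin 0.8 kcal/mol: enough in at least four of five counted steps. 46.2 kcal/mol less 3.9 kcal/mol leaves 42.3 kcal/mol; computed: 42.1 kcal/mol; the gap, 0.2 kcal/mol, lies inside the margin.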